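`OC[C@@H:8]1[O:2][CH2:3][CH2:6]1`

Bonds among C8, C6, C3 and O2 have to be broken and remade in `OC[C@@H:8]1[O:2][CH2:3][CH2:6]1>>[CH2:3]=[CH2:6].OC[CH:8]=[O:2]`. The bonds that change in this step: a carbon-carbon bond breaks, a carbon-oxygen bond breaks, a carbon-carbon single bond becomes a double bond and a carbon-oxygen single bond becomes a double bond; the members of its class, steps that start from one molecule, drawn from two public data sets and recomputed here, share this pattern. In the steps of one class the same bonds change and the same ones share an atom; the members have at most 9 non-hydrogen atoms. The reactant is an oxetane, a saturated four-membered ring of one oxygen and three carbons, closed in the sequence C8, O2, C3, C6 and back to C8. All four ring atoms are reacting atoms, and the step cleaves one molecule into two. C8 is the stereocentre of the molecule: it carries one hydrogen and a hydroxymethyl group besides its ring bonds to O2 and C6. C3 and C6 are methylene carbons with two hydrogens each, and O2 is an ether oxygen between C8 and C3. The two bonds that break, C8-C6 and C3-O2, lie opposite each other in the ring. C6-C3 rises to a double bond, and C3 and C6 leave as ethene. C8-O2 rises to a double bond, which makes C8 the aldehyde carbon of hydroxyacetaldehyde, with O2 as its carbonyl oxygen and with the stereocentre gone. At the saddle point the reacting atoms form a ring of four atoms. On geometries from B3LYP-D3(BJ)/def2-SVP throughout: electronic energies in the gas phase, with barriers from the minimum at the reactant end of the path. -0.3 kcal/mol: by so much this step's barrier moves from B3LYP/def2-SVP, 64.0 kcal/mol, to B3LYP-D3(BJ)/def2-SVP, 63.7 kcal/mol. Of its class 99 steps are computed alike: for them that move has a median of -0.5 kcal/mol, and eight of ten lie between -0.8 kcal/mol and -0.2 kcal/mol: this step lies inside that span. What carries over to a next step computed alike is the barrier at B3LYP/def2-SVP plus the class's median, with an allowance of 0.3 kcal/mol, as an estimate of the barrier at B3LYP-D3(BJ)/def2-SVP: it held in eight of ten or more of these steps. For this step the sum of 64.0 kcal/mol and the median is 63.5 kcal/mol; the barrier at B3LYP-D3(BJ)/def2-SVP is 63.7 kcal/mol, 0.2 kcal/mol away, within the allowance; without the median the distance is 0.3 kcal/mol. The 99 steps counted include this step.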